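How far along its path does the saddle point of this step lie, and does the step go with its class?

In `CC[C@@:1]1(F)[CH:4]=[CH:2][C:8]1=O>>CC/[C:1](F)=[CH:4]/[CH:2]=[C:8]=O`, the left side shows C1 carrying an ethyl group and a fluorine atom besides its two ring bonds, to C4 and to C8. Next to it, C8 carries the carbonyl oxygen and no hydrogen, while C4 carries one hydrogen. C2, joined to C4 and to C8, carries one hydrogen as well. The ethyl group and the fluorine atom both sit on one end of the bond that breaks, and the carbonyl oxygen sits on the other end.

As drawn, from left to right, this step is an electrocyclic ring opening of a cyclobutenone to a vinylketene.

The reactant `CC[C@@:1]1(F)[CH:4]=[CH:2][C:8]1=O` is a four-membered ring of C1, C4, C2 and C8, with a double bond between C4 and C2 and a ketone at C8. The product `CC/[C:1](F)=[CH:4]/[CH:2]=[C:8]=O` is an open chain in which the same four carbons stand in the sequence C1, C4, C2, C8, with the oxygen still on C8. Reactant and product hold the same atoms: nothing enters and nothing leaves.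

One bond breaks, C8-C1, and that opens the ring. No new bond forms between atoms that were unbonded in the reactant. Three bonds change their order instead. C8-C2 rises to a double bond, and C8 then bears double bonds to C2 and to oxygen: this is the ketene end of the product. C4-C1 rises to a double bond, and this double bond carries the ethyl group and the fluorine atom on C1 and one hydrogen on C4. C2-C4 drops to a single bond, and it links the two unsaturated ends of the chain.

Counting neighbours gives the same account: C1 goes from four bonded neighbours to three, C8 from three to two, and C4 and C2 keep theirs. The reactant is drawn with a defined configuration at C1, and the product with a defined geometry at its C1-C4 double bond. The ethyl group, the fluorine atom and the carbonyl oxygen stay on the atoms that carry them.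

At B3LYP-D3(BJ)/def2-SVP in the gas phase: electronic energies, counted from the minimum at the reactant end of the path; a bond's progress is the share made of its change in Wiberg bond order between the path's two ends. This step's barrier is 33.7 kcal/mol and its reaction energy -9.1 kcal/mol. The saddle point in numbers: C8-C1 2.11 Å (bond order 0.40). There the breaking bond has come 59% of its way; in its class, 632 steps computed alike, the median is 59% and eight of ten lie between 56% and 63%: this step lies inside that span. Halved at the median of their reaction energies, -1.5 kcal/mol, these steps show a median of 58% at the saddle points of the half with the lower reaction energies and of 60% in the other half: in this class the bonds have come less far at the saddle points of the steps with the lower reaction energies; this step is of the half with the lower reaction energies. Over 87 classes computed alike the classes' saddle points lie at a median of 27% in the most downhill third of the classes, by their median reaction energies (-107.9 kcal/mol to -31.5 kcal/mol), of 39% in the middle third and of 51% in the third at the uphill end (-9.5 kcal/mol to +39.7 kcal/mol); this step's class, at -1.5 kcal/mol, stands in the last third; for related steps textbooks know this direction, the more downhill the earlier the saddle point, as the Hammond postulate.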